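`COC(=O)C[C:6]1=[CH:2][C@H:3](C)[O:4][C:1](=O)[CH2:9]1`

Two bonds have to break, C9-C1 and C3-O4, in the reaction as drawn: `COC(=O)C[C:6]1=[CH:2][C@H:3](C)[O:4][C:1](=O)[CH2:9]1>>COC(=O)C[C:6](/[CH:2]=[CH:3]\C)=[CH2:9].O=[C:1]=[O:4]`. The step drawn here, read from left to right, is a retro-hetero-Diels-Alder loss of carbon dioxide from a 3,6-dihydro-2-pyranone to a diene. The reactant is a six-membered cyclic ester. C1 is its carbonyl carbon, and O4 links C1 to C3. C3 carries a methyl group and one hydrogen and is the stereocentre of the molecule. C2 bears one hydrogen and is joined by the ring double bond to C6. C6 carries the side chain, a methylene group attached to a methyl ester. C9 is the ring methylene that closes the ring between C6 and C1. The two breaking bonds open the ring and divide the reactant into two molecules. O4-C1 rises to a double bond, and C1 with its two oxygens is carbon dioxide. The other product is a diene: C9-C6 rises to a double bond, with C9 now a terminal methylene; C2-C3 rises to a double bond, with the methyl group on C3 cis to C6; and C6-C2 drops to a single bond. Measured from the reactant at its lowest located minimum, the two barriers share one level, B3LYP-D3(BJ)/def2-SVP in the gas phase, which also gave geometries and harmonic frequencies; in this class one molecule passes through the saddle point. Vibrations keep half a quantum each even at absolute zero: the zero-point energy; its change on the way to the saddle point goes into the barrier. The electronic barrier of this step, 40.5 kcal/mol, becomes 38.4 kcal/mol with zero-point energy: the correction amounts to -2.1 kcal/mol. Among 491 steps of this class the correction runs from -2.8 kcal/mol to -2.1 kcal/mol in four cases of five, with -2.5 kcal/mol as its median; the step told here lies at the upper end of that range. A margin of 0.4 kcal/mol around the electronic barrier less 2.5 kcal/mol took in at least four in five of these steps: keep it for a further step. Tried on this step: 40.5 kcal/mol with 2.5 kcal/mol taken off comes to 38.0 kcal/mol; the calculation gives 38.4 kcal/mol: 0.4 kcal/mol off, inside the margin. B3LYP-D3(BJ)/def2-SVP puts this step's electronic barrier too low: on the same geometries ωB97M-V/def2-TZVP gives 48.1 kcal/mol.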